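What did the forecaster have in hand? Only the drawn structures, the list of bonds that change, and the method to be used; no energy, no length, no bond order. The reactant is `C=NC(=O)C(=C)N`, written with labels as `N[C:1](C(=O)[N:6]=[CH2:8])=[CH2:5]`. C5 is the methylene end of a double bond to C1, and C1 also bears the amino group and the carbonyl carbon. That carbonyl carbon is bonded to N6, which is doubly bonded to the methylene carbon C8. In the product `N[C:1]1=C([O-])[N+:6](=[CH2:8])[CH2:5]1` a new bond C5-N6 forms, and a four-membered ring is closed. As drawn, the ring nitrogen carries a positive formal charge and the oxygen a negative one, while C1-C5 and the carbon-oxygen bond drop to single bonds and the bond from C1 to the former carbonyl carbon rises to a double bond.

The forecaster reasoned that the lone pair of the imine nitrogen would add to the methylene carbon, with the displaced pair expected to end on the oxygen. It thought that the amino group would make that carbon a poor partner for such an attack. The nitrogen was thought to be a weak nucleophile next to a carbonyl group. The forecaster argued that bending the chain into so small a ring should cost energy, and that giving up the enamine conjugation and separating charge without any medium should cost further energy. The forecaster concluded that the barrier should be high. It reasoned that a product with separated charges should lie well above the reactant, so the transition state should come late and look like the product. The forecaster inferred that the new bond should already be short there, close to a stretched single bond.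

What has to be known to begin with? Whether the stationary point is a genuine saddle: the optimised structure has a single imaginary frequency of 632i cm-1. How close have the two atoms come? The geometry shows C5-N6 at 1.85 Å at the transition state, and the ring in its finished form has C5-N6 at 1.48 Å at the product end of the path. On that distance, the blind forecast of 1.90 Å for C5-N6 at the transition state was 0.05 Å too long, which counts as a hit.

How is the height counted? The convention comes next: barriers are counted from the minimum at the reactant end of the path; unless something else is named they are given in electronic energy, in the gas phase, at B3LYP-D3(BJ)/def2-SVP. From reactant to saddle point the calculation finds a barrier of 47.6 kcal/mol in electronic energy above the minimum at the reactant end of the path at B3LYP-D3(BJ)/def2-SVP in the gas phase. The blind forecast of 36.0 kcal/mol for the barrier in electronic energy above the minimum at the reactant end of the path at B3LYP-D3(BJ)/def2-SVP in the gas phase was 11.6 kcal/mol too low. Where does the path end? Its two ends are separated by a reaction energy in electronic energy between the minima at the two ends of the path at B3LYP-D3(BJ)/def2-SVP in the gas phase that comes to 30.6 kcal/mol.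

How far along is the saddle point? A distance alone leaves this open, and bond orders are needed; the bond orders are of Wiberg's kind, in the IAO basis and the charges are IAO charges. The analysis assigns a C5-N6 bond order of 0.58 at the transition state, beside a C1-C5 bond order of 1.22 and a C8-N6 bond order of 1.69. Expressed as progress, C5-N6 stands at 60% of its change in bond order. As for the course of the changes, along the path the bonds change in one stage. Concerning the place of the transition state on the path, the blind forecast that the transition state would be late does not hold: the saddle point is central.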